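The forecaster could see two drawn structures and a list of changing bonds. It could see no energy, no distance and no bond order. The reactant is `O=[C:9](O)[N:7]=[N+:3]=[CH-:8]`, an open chain in which the carboxylic acid carbon C9 hangs on N7, and C8 carries a formal negative charge beside the formally positive N3. The product is `O=[C:9](O)[CH:8]1[N:7]=[N:3]1`, a ring of three atoms made of C8, N7 and N3, with the acid group now on C8.

What must happen can be read from the drawings. C8-N7 forms and closes the ring. C8-C9 forms, and C9-N7 breaks, so the acid group leaves nitrogen and arrives on carbon.

How did the forecaster picture the motion? The forecaster pictured the chain bending until C8 swings toward N7. It reasoned that the acid group would slide from N7 onto C8 through a bridged arrangement during the same step.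

Where on the path did it place the saddle point? The forecaster reasoned that removing the charge separation should release much energy, which should pull the saddle point toward the reactant side. It thought that the heavy atoms would have to travel a long way, so that the geometry should look midway between the two ends. Its guess was therefore a central transition state.

What did it think of the two forming bonds? The forecaster expected the new carbon-carbon contact to be the more stretched one, since it thought the migrating carbon would pass through a bridge. It expected the ring-closing contact to be tighter, because it thought the bending of the chain would bring those two atoms close early on.

And the barrier? The forecaster argued that bending a linear unit into a small ring and bridging the migrating group should cost energy. It expected the driving force to soften that cost.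

Now the optimised saddle point, in which the reacting atoms form a ring of three atoms. It has a single imaginary frequency of 460i cm-1. The migrating carbon is the place to start, and the structure shows a C8-C9 distance of 1.98 Å at the transition state. On this distance, the forecast of 2.10 Å for C8-C9 came out 0.12 Å too long, which counts as a hit.

The ring-closing contact comes next. Between carbon and nitrogen the saddle point has a C8-N7 distance of 1.89 Å. The forecast of 1.90 Å for C8-N7 came out 0.01 Å too long, which counts as a hit.

The bond that must break completes the geometry. The calculation finds a C9-N7 distance of 1.42 Å at the reactant end of the path and a C9-N7 distance of 1.60 Å at the transition state.

How far have the bonds come in electronic terms? A convention is needed here: bond orders are Wiberg bond orders in the IAO basis and charges are IAO charges, at B3LYP-D3(BJ)/def2-SVP. For the migration, C8-C9 has made 31% of its change in bond order at the transition state, and C9-N7 has made 31% of its change in bond order. For the ring closure, C8-N7 has made 19% of its change in bond order. Over the set, on average the three forming and breaking bonds stand at 27% of their change in bond order. As to the position of the saddle point on the path, the blind forecast that the transition state would be central does not hold: the saddle point is early.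

What does the path itself look like? The path has a single stage, and along the path C8-C9 and C9-N7 change together. For the ring closure, along the path C8-C9 changes before C8-N7.

How high is the climb, and what lies beyond it? For the energies, what follows is electronic energy at ωB97M-V/def2-TZVP on geometries from B3LYP-D3(BJ)/def2-SVP in the gas phase wherever nothing else is named, with each barrier counted from the minimum at the reactant end of the path. Across the whole step the computed path has a reaction energy in electronic energy between the minima at the two ends of the path at ωB97M-V/def2-TZVP//B3LYP-D3(BJ)/def2-SVP in the gas phase that comes to -9.7 kcal/mol. To reach the saddle point the molecule faces a barrier of 70.3 kcal/mol in electronic energy above the minimum at the reactant end of the path at ωB97M-V/def2-TZVP//B3LYP-D3(BJ)/def2-SVP in the gas phase. Concerning that height, the blind forecast of 27.0 kcal/mol for the barrier in electronic energy above the minimum at the reactant end of the path at ωB97M-V/def2-TZVP//B3LYP-D3(BJ)/def2-SVP in the gas phase came out 43.3 kcal/mol too low.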